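Groups at the reacting atoms, read off the step as drawn, `COC(=O)[N-:6]/[N+:8](C)=[N:2]/C.N#CC[CH:9]=[CH2:3]>>COC(=O)[N:6]1[N:8](C)[N:2](C)[CH2:3][C@@H:9]1CC#N`: N6 carries a methoxycarbonyl group, N8 and N2 carry one methyl each, C9 carries a cyanomethyl group and one hydrogen, and C3 is a methylene end with two hydrogens. As drawn, from left to right, this step is a 1,3-dipolar cycloaddition of an azimine to an alkene.

Note to self, keep the atoms straight. The azimine is `C/[N:2]=[N+:8](\C)[N-:6]C(=O)OC`, an open chain of three nitrogens. N6 is one end of the chain, with the formal negative charge and the carbonyl carbon of the methoxycarbonyl group bonded directly to it. N8 is the middle atom, with the formal positive charge. N2 is the other end, doubly bonded to N8 as drawn. The alkene is `[CH2:3]=[CH:9]CC#N`, with a single substituent on its double bond. A methylene stands between C9 and the carbon of the cyano group, so the cyano group is not attached to a reacting atom.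

Now the pairing. The nitrogen end with the methyl goes to the methylene end of the alkene, and the nitrogen end with the methoxycarbonyl group goes to the carbon with the cyanomethyl group. Two bonds form: N2-C3 and N6-C9. N2-N8 drops to a single bond, and C3-C9 drops to a single bond. N6 and N8 are joined by a bond drawn single on both sides. At the saddle point the reacting atoms form a ring of five atoms, and the transition state is exo.

What is new in `COC(=O)[N:6]1[C@@H:9](CC#N)[CH2:3][N:2](C)[N:8]1C` is a saturated five-membered ring of three nitrogens and two carbons. It has no formal charges, and C9 is now a stereocentre as drawn.

Electronic energies in the gas phase, barriers from the complex of the two partners; both levels on geometries from B3LYP-D3(BJ)/def2-SVP. Counted from the separated molecules this step's barrier at B3LYP-D3(BJ)/def2-SVP is 1.9 kcal/mol: the two first bind to a complex 8.9 kcal/mol below them, and it is from that complex that the climb to the saddle point starts; so the barriers here count from it. One caution: in a basis of this size each partner borrows the other's basis functions once the two are close, which lowers the complex and the transition state by a few kcal/mol against the separated molecules (basis-set superposition). The barrier of this step: 10.8 kcal/mol at B3LYP-D3(BJ)/def2-SVP; 14.3 kcal/mol at B3LYP-D3(BJ)/def2-TZVP; the move, +3.5 kcal/mol. In its class, 186 steps computed alike, the same change comes to +2.9 kcal/mol in the median and to between +2.0 kcal/mol and +3.9 kcal/mol in eight of ten: this step lies inside that span. For a next step of this class computed alike: add the class's median to the barrier at B3LYP-D3(BJ)/def2-SVP and allow for 1.0 kcal/mol: in eight of ten or more of these steps the sum lay that near the barrier at B3LYP-D3(BJ)/def2-TZVP. For this step too the sum came within the allowance: 13.7 kcal/mol, 0.6 kcal/mol from its barrier at B3LYP-D3(BJ)/def2-TZVP; taken as it is, the barrier at B3LYP-D3(BJ)/def2-SVP misses that at B3LYP-D3(BJ)/def2-TZVP by 3.5 kcal/mol; this step is itself among the 186 steps counted.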